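`CCOC(=O)/[CH:2]=[CH:8]/[O:7][CH2:6][C:9]#[CH:3]>>CCOC(=O)[C@H:2]([CH:3]=[C:9]=[CH2:6])[CH:8]=[O:7]`

`N#Cc1ccc(/[CH:2]=[CH:8]/[O:7][CH2:6][C:9]#[CH:3])cc1>>N#Cc1ccc([C@H:2]([CH:3]=[C:9]=[CH2:6])[CH:8]=[O:7])cc1`

The two reactions drawn here belong to one class: read from left to right, each is a propargyl Claisen-type [3,3]-sigmatropic rearrangement to an allene.

Same in both reactions: the reactant is a propargyl vinyl ether built on the chain C2, C8, O7, C6, C9, C3. C2 and C8 are the alkene carbons, O7 is the ether oxygen joining C8 to the methylene carbon C6, and C9 and C3 are the alkyne carbons, with C3 the terminal one. In both the ethoxycarbonyl member and the 4-cyanophenyl member, C2-C3 forms and O7-C6 breaks. Around those two bonds, C8-O7 rises to a double bond, C2-C8 drops to a single bond, C6-C9 rises to a double bond, and C9-C3 goes from triple to double.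

Now the one difference, which is the group on C2. The ethoxycarbonyl member has an ethoxycarbonyl group there; the 4-cyanophenyl member has a phenyl ring there, with the cyano group at the ring position opposite C2. Either way the changed group is bonded directly to an atom of the new C2-C3 bond.

Each product is an allene running through C3, C9 and C6, with a methylene end at C6. C3 is bonded to C2, which carries a hydrogen, the changed group and the aldehyde carbon C8, whose carbonyl oxygen is O7. C2 is a stereocentre in both products.

Each structure is the one optimised at B3LYP-D3(BJ)/def2-SVP, whatever the level of its energy; a gap is called only where it is larger than 1.0 kcal/mol; every barrier below is an electronic energy in the gas phase; the two barriers have one kind of zero: the reactant at its lowest located minimum.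

At B3LYP/def2-SVP one finds a barrier of 32.6 kcal/mol for the ethoxycarbonyl member and of 30.7 kcal/mol for the 4-cyanophenyl member: the 4-cyanophenyl member has the lower one, by 1.9 kcal/mol.

The ethoxycarbonyl member comes to a barrier of 30.2 kcal/mol at B3LYP-D3(BJ)/def2-SVP, the 4-cyanophenyl member to one of 27.4 kcal/mol; the 4-cyanophenyl member's is the lower by 2.8 kcal/mol.

The barriers move by -2.4 kcal/mol for the ethoxycarbonyl member and by -3.3 kcal/mol for the 4-cyanophenyl member between B3LYP/def2-SVP and B3LYP-D3(BJ)/def2-SVP; the gap between the two, counted as the 4-cyanophenyl member's barrier less the ethoxycarbonyl member's, changes from -1.9 kcal/mol to -2.8 kcal/mol, by 0.9 kcal/mol.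

Over 79 counted pairs, made of 54 reactions of this class, the median size of a barrier's move is 2.8 kcal/mol, that of a gap's move 0.6 kcal/mol; 0.9 kcal/mol or less holds for eight of ten gaps; of the 65 pairs whose gap is called at B3LYP/def2-SVP, the order is kept at B3LYP-D3(BJ)/def2-SVP by 59, turned round by none and too close to call for 6; this pair is among those counted.

As for a further pair of this class, the gap at B3LYP/def2-SVP carries over to B3LYP-D3(BJ)/def2-SVP as it is, within 0.9 kcal/mol in eight cases of ten; a single barrier is another matter: its median move, 2.8 kcal/mol, is at least twice the gap's, 0.6 kcal/mol; these numbers leave aside how near either level comes to the truth.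

Here the gap moves by 0.9 kcal/mol and so lies within the 0.9 kcal/mol that eight of ten keep; and the order stands: the lower barrier is the 4-cyanophenyl member's at B3LYP/def2-SVP and at B3LYP-D3(BJ)/def2-SVP.

How often such an estimate holds was counted on some computed cases of the class; for further cases it may hold less often.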